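Notes to self on the fragmentation of `C=C([CH2-])/[N+](N)=C\C`. What the forecaster could see: the drawn structures, the list of bonds that change, the method and the medium. What it could not see: any energy, any length, any bond order from the calculation.

The structures as drawn, with labels: `C/C=[N+:8](/N)[C:5](=[CH2:4])[CH2-:6]>>[CH2:4]=[C:5]=[CH2:6].C/C=[N:8]/N`. N8 carries a formal positive charge and is bonded to C5. C5 has a double bond to the methylene C4 and a single bond to the methylene C6, which carries the formal negative charge. The N8-C5 bond breaks. What leaves is the neutral molecule `C/C=N/N`, and what stays is `[CH2:4]=[C:5]=[CH2:6]`, where C5 is drawn with a double bond to each methylene end. Two formal charges go in, none come out.

The forecast went like this. The forecaster reasoned that cancelling two formal charges into two neutral closed-shell molecules should release a lot of energy. It reasoned that the leaving group would depart neutral, so that no high-energy anion would have to appear. The forecaster thought that the electrons of the three-carbon unit would support C5 continuously while the nitrogen left. The main cost was expected to be geometric: the methylene at C6 would have to twist, and, the forecaster mistakenly thought, the nitrogen would have to rehybridise (in fact N8 keeps its hybridisation, and it is C5 that goes from trigonal to linear). The forecaster judged that these motions should not be expensive one by one. From a strongly energy-releasing step it inferred that the transition state should come early, and that the breaking bond should be stretched only moderately there. The expected barrier was a low one.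

Now the calculation, geometry to begin with. It gives N8-C5 measuring 1.50 Å at the reactant end of the path and N8-C5 measuring 1.77 Å at the transition state. The saddle point carries a single imaginary frequency of 412i cm-1, and the path runs in one stage.

For the electronic side a convention is needed: bond orders are Wiberg bond orders in the IAO basis and charges are IAO charges, at B3LYP-D3(BJ)/def2-SVP. The calculation gives a bond order of 0.56 for N8-C5 at the transition state, and N8-C5 has made 38% of its change in bond order. The two carbon-carbon bonds at that point show a bond order of 1.55 for C6-C5 and a bond order of 1.73 for C4-C5. The charges on nitrogen come out as 0.14 e on N8 at the reactant end of the path and 0.05 e on N8 at the transition state. On the central carbon the calculation finds 0.08 e on C5 at the reactant end of the path and 0.10 e on C5 at the transition state.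

Energies next, and the convention for them: unless something else is named, an energy here is an electronic energy at ωB97M-V/def2-TZVP on geometries from B3LYP-D3(BJ)/def2-SVP in the gas phase, and a barrier is counted from the minimum at the reactant end of the path. The calculation gives a 3.4 kcal/mol barrier in electronic energy above the minimum at the reactant end of the path at ωB97M-V/def2-TZVP//B3LYP-D3(BJ)/def2-SVP in the gas phase. For the whole step it gives a reaction energy of -28.2 kcal/mol in electronic energy between the minima at the two ends of the path at ωB97M-V/def2-TZVP//B3LYP-D3(BJ)/def2-SVP in the gas phase.

Verdicts, item by item. On the place of the saddle point along the path: the blind forecast that the transition state would be early holds: the saddle point is early. On the breaking bond: the blind forecast of 1.95 Å for N8-C5 at the transition state came out 0.18 Å too long. On the barrier: the blind forecast of 14.0 kcal/mol for the barrier in electronic energy above the minimum at the reactant end of the path at ωB97M-V/def2-TZVP//B3LYP-D3(BJ)/def2-SVP in the gas phase came out 10.6 kcal/mol too high.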